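The forecaster thought first of the lactone bridge that spans the six-membered carbocycle. The step as drawn is `CO[C:9]1=[CH:4][C@@H:6]2[C:2](=O)[O:7][C@H:5]1[C:10](C)=[C:11]2C>>CO[c:9]1[cH:4][cH:6][c:11](C)[c:10](C)[cH:5]1.O=[C:2]=[O:7]`. The step drawn here, read from left to right, is a retro-Diels-Alder loss of carbon dioxide from the bicyclic adduct of a 2-pyrone and an alkyne. The left-hand structure is a bicycle: the carbocycle runs through C9, C4, C6, C11, C10 and C5, and the bridge leads from C6 through C2 and O7 back to C5. C2 carries the carbonyl oxygen, and O7 joins C2 to C5. C9 bears the methoxy group, while C10 and C11 each bear a methyl group. Two bonds break, C6-C2 and C5-O7, and C2 leaves with both of its oxygen atoms as carbon dioxide. The ring carbons stay behind as the benzene ring of the right-hand structure.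

The forecaster reasoned that the bridge would be expelled as the remaining ring became aromatic. It reasoned that no new bond would form between heavy atoms, and that the pi system would simply redistribute over the ring carbons. The forecaster expected an enormous driving force from the new ring and the very stable small molecule set free. The methoxy group on C9 and the methyl groups on C10 and C11 were thought to enrich the emerging ring. They should bring the barrier down against an unsubstituted parent. From the bridged lactone as a type the forecaster inferred a figure for the free-energy barrier. Both bonds should be considerably stretched at the saddle point. Each was expected to stand at a like distance beyond its equilibrium value. The forecaster inferred a separate figure for each length, with C6-C2 the longer of the pair. The forecaster concluded that the saddle point would be central on geometric grounds, neither clearly early nor clearly late.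

Turning to the geometry, the carbon-carbon bond of the bridge begins as C6-C2 measuring 1.54 Å at the reactant end of the path. The optimised structure then has C6-C2 measuring 1.72 Å at the transition state. The forecast of 2.20 Å for C6-C2 is 0.48 Å longer than the calculated value. For the carbon-oxygen bond of the bridge, the drawn bicycle has C5-O7 measuring 1.46 Å at the reactant end of the path. The computed saddle point has C5-O7 measuring 1.97 Å at the transition state. The forecast of 2.15 Å for C5-O7 is 0.18 Å longer than the calculated value. The two bonds are thus stretched less evenly than forecast, and C5-O7, not C6-C2, is the longer at the saddle point.

How far have the two breaking bonds come by bond order? The bond orders are of Wiberg's kind, in the IAO basis and the charges are IAO charges, at B3LYP-D3(BJ)/def2-SVP. On that scale, the bond order of C6-C2 at the transition state, 0.68, is larger than that of C5-O7, 0.43. C6-C2 has covered 26% of the way to its product bond order at the transition state, and C5-O7 has covered 53% of the way to its product bond order. On average the two breaking bonds stand at 39% of their change in bond order. The blind forecast that the transition state would be central does not hold: the saddle point is early. Along the path as a whole, the path has a single stage, and along the path C5-O7 changes before C6-C2.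

The ring bonds of this structure show a bond order of 1.61 for C4-C9 at the transition state, a bond order of 1.60 for C11-C10 and a bond order of 1.08 for C6-C4. The departing carbon dioxide unit has a bond order of 1.40 for O7-C2. Its ring oxygen appears as O7 with a charge of -0.34 e at the reactant end of the path beside O7 with a charge of -0.42 e at the transition state. Its carbon appears as C2 with a charge of 0.52 e at the reactant end of the path beside C2 with a charge of 0.52 e at the transition state.

What remains is the energy of the step. Barriers are counted from the minimum at the reactant end of the path; unless something else is named they are given in free energy (low modes after Grimme, 1 M), in the gas phase, at ωB97X-D/def2-TZVP//B3LYP-D3(BJ)/def2-SVP. Between the two ends, the calculation has a reaction energy in free energy (low modes after Grimme, 1 M) between the minima at the two ends of the path at ωB97X-D/def2-TZVP//B3LYP-D3(BJ)/def2-SVP in the gas phase that comes to -50.8 kcal/mol. For the continuum media, going from the gas phase to a conductor-like polarizable continuum model of acetonitrile at B3LYP-D3(BJ)/def2-SVP, in electronic energy, lowers the barrier, counted from the reactant at its lowest located minimum, by 1.8 kcal/mol. With the second solvent, going from the gas phase to a conductor-like polarizable continuum model of toluene at B3LYP-D3(BJ)/def2-SVP, in electronic energy, moves the barrier, counted from the reactant at its lowest located minimum, by 0.9 kcal/mol, which counts as about the same. On the barrier itself, keeping the structures of the saddle point and of the minima on both sides as B3LYP-D3(BJ)/def2-SVP gave them, the barrier in free energy (low modes after Grimme, 1 M) above the minimum at the reactant end of the path in the gas phase is 15.0 kcal/mol at B3LYP-D3(BJ)/def2-SVP, 21.6 kcal/mol at M06-2X/6-31G(d), 17.4 kcal/mol at PBE0-D3(BJ)/def2-TZVP, 20.0 kcal/mol at ωB97M-V/def2-TZVP and 18.8 kcal/mol at ωB97X-D/def2-TZVP. The blind forecast of 27.0 kcal/mol for the barrier in free energy (low modes after Grimme, 1 M) above the minimum at the reactant end of the path at ωB97X-D/def2-TZVP//B3LYP-D3(BJ)/def2-SVP in the gas phase lies 8.2 kcal/mol over the calculated value.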